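In `C[C:6](=[CH2:2])[C:4](c1cccc(C#N)c1)=[N+:9]=[N-:8]>>C[C:6]1=[C:4](c2cccc(C#N)c2)[N:9]=[N:8][CH2:2]1` the one bond to be made is C2-N8, and no bond has to be broken. C2 is the methylene end of the vinyl group, N8 is the terminal nitrogen of the diazo group, and C6, which bears the methyl group, links the vinyl group to C4, the diazo carbon that carries the cyanophenyl ring. As drawn, C2-C6 and C4-N9 drop to single bonds and C6-C4 rises to a double bond, and the chain closes into a five-membered ring with its two nitrogens side by side.

The step drawn here, read from left to right, is a 1,5-electrocyclisation of a vinyldiazo compound to a 3H-pyrazole.

What does this closure cost, and what does it give back? The saddle point and the minima on both sides were optimised at B3LYP-D3(BJ)/def2-SVP, and every other level named here is a single point on those structures. The level is B3LYP-D3(BJ)/def2-SVP in the gas phase and the energies are given in electronic energy, unless something else is named; a barrier is counted from the reactant at its lowest located minimum.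

How high is the saddle point at the level that found it? The calculation gives a 23.7 kcal/mol barrier at B3LYP-D3(BJ)/def2-SVP in the gas phase, in electronic energy, above the reactant at its lowest located minimum. And what separates the two ends of the step? Computed from end to end, the step has a reaction energy of -11.0 kcal/mol at B3LYP-D3(BJ)/def2-SVP in the gas phase, in electronic energy, between the reactant and the product, each at its lowest located minimum.

What becomes of these two numbers when the functional stays and only the basis set is exchanged? In the calculation the step now faces a 22.4 kcal/mol barrier at B3LYP-D3(BJ)/6-31G(d)//B3LYP-D3(BJ)/def2-SVP in the gas phase, in electronic energy, above the reactant at its lowest located minimum. For the whole step the computed value is a reaction energy of -13.8 kcal/mol at B3LYP-D3(BJ)/6-31G(d)//B3LYP-D3(BJ)/def2-SVP in the gas phase, in electronic energy, between the reactant and the product, each at its lowest located minimum. With B3LYP-D3(BJ)/def2-SVP as the reference, B3LYP-D3(BJ)/6-31G(d)//B3LYP-D3(BJ)/def2-SVP gives a barrier, counted from the reactant at its lowest located minimum, that is 1.3 kcal/mol lower, in electronic energy in the gas phase.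

One further level exchanges both the functional and the basis set. What does it make of the same saddle point and the same two minima? The computed step here faces a 25.3 kcal/mol barrier at ωB97X-D/6-311+G(d,p)//B3LYP-D3(BJ)/def2-SVP in the gas phase, in electronic energy, above the reactant at its lowest located minimum. From end to end the calculation arrives at a reaction energy of -16.6 kcal/mol at ωB97X-D/6-311+G(d,p)//B3LYP-D3(BJ)/def2-SVP in the gas phase, in electronic energy, between the reactant and the product, each at its lowest located minimum. With B3LYP-D3(BJ)/def2-SVP as the reference, ωB97X-D/6-311+G(d,p)//B3LYP-D3(BJ)/def2-SVP gives a barrier, counted from the reactant at its lowest located minimum, that is 1.6 kcal/mol higher, in electronic energy in the gas phase.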